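Student: If the amidine adds across the double bond of the diamine, which bond moves when, and how high is the climb?

Let us read the structures. The one partner is `[H]/N=[C:2](/C)[NH2:1]`. Its carbon C2 carries a methyl group, an imine nitrogen with one hydrogen, and the amino group N1. The other partner is `N/[CH:6]=[CH:5]\N`, an alkene whose two carbons, C5 and C6, each bear one hydrogen and one amino group. The product is `[H]/N=[C:2](/C)[C@H:6](N)[CH:5](N)[NH2:1]`. Comparing the drawings shows what must happen. C2-C6 forms. N1-C5 forms. C2-N1 breaks. C5-C6 drops to a single bond. The amino group N1 leaves C2 and ends on C5, where it sits beside the amino group that C5 already had. The four reacting atoms C2, N1, C5 and C6 close a ring of four atoms at the transition state.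

What would one expect from the drawings alone? A forecaster who saw only the structures reasoned that the alkene with its two amino groups should act as a nucleophile at C6. It reasoned that C2 should be the electrophilic partner. The forecaster pictured the attack of C6 on C2 as the opening event, and it thought that C5 would then become an electrophilic carbon supported by its own amino group. The forecaster argued that N1 would be pushed off C2 only afterwards and would then be caught by C5. The forecaster concluded that the path would pass a single transition state yet run in two stages of bonding change. It thought that charge separation with no solvent around should place the transition state late on the path. The barrier was expected to be high for a neutral pair of molecules, though the forecaster judged that a polar route would cost less than a true four-centre addition.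

Now to the calculation, with two conventions set down beforehand. For the energies, the level is B3LYP-D3(BJ)/def2-SVP in the gas phase and the energies are given in electronic energy, unless something else is named; a barrier is counted from the complex of the two partners. For the bonds, the bond orders are of Wiberg's kind, in the IAO basis.

Look at the three bonds around C2, N1, C5 and C6 at a point near the reactant end: 24% into the stretch of the path in which the bonds change, the electronic energy at B3LYP-D3(BJ)/def2-SVP in the gas phase stands at 42.5 kcal/mol above the complex of the two partners; C2-C6 is 2.04 Å long (bond order 0.30), N1-C5 is 2.45 Å long (0.04), C2-N1 is 1.48 Å long (0.96).

On the sequence, the blind forecast that C2-C6 would change before C2-N1 along the path holds: along the path C2-N1 lags behind C2-C6. The forecast that the path would run in two stages does not hold: along the path the bonds change in one stage.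

Where does the top of the path lie? The forecast that the transition state would be late does not hold: judged by how far the bond changes have come, the transition state is central.

How high is that top? The path's own level puts the saddle point at a barrier of 59.7 kcal/mol in electronic energy above the complex of the two partners at B3LYP-D3(BJ)/def2-SVP in the gas phase. A single-point energy on the same geometry comes out as a barrier of 59.7 kcal/mol in electronic energy above the complex of the two partners at ωB97M-V/def2-TZVP//B3LYP-D3(BJ)/def2-SVP in the gas phase. Regarding the height, the blind forecast of 39.0 kcal/mol for the barrier in electronic energy above the complex of the two partners at B3LYP-D3(BJ)/def2-SVP in the gas phase lies 20.7 kcal/mol under the calculated value.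

What remains is the product end, where the place to look is again the amino group N1 and its two carbon neighbours: 100% into the stretch of the path in which the bonds change, the electronic energy at B3LYP-D3(BJ)/def2-SVP in the gas phase stands at 18.5 kcal/mol above the complex of the two partners; C2-C6 is 1.54 Å long (bond order 0.96), N1-C5 is 1.51 Å long (0.94), C2-N1 is 2.23 Å long (0.10).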